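Question: how high is the barrier for ring closure between `[CH2:7]=[N+:5]([CH2-:2])C` and `[CH:8]#[C:6]C`, and what does the transition state look like?

The forecaster could see the two drawn structures, the product `C[C:6]1=[CH:8][CH2:7][N:5](C)[CH2:2]1` and the bonds that change; it could see no energy, no length and no bond order. From the drawings anyone can read the following. Partner A is `[CH2:7]=[N+:5]([CH2-:2])C`, which bears C2, N5 and C7, and partner B is `[CH:8]#[C:6]C`, which bears C6 and C8. C2 and C7 are the two methylene ends on either side of N5, which also bears a methyl group. C6 carries the methyl group of the alkyne, and C8 carries only a hydrogen. C7-C8 forms and C2-C6 forms, and the product is a five-membered ring.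

The forecaster reasoned that the three-atom unit, bearing no stabilising group on either terminal carbon, should be a very nucleophilic species with a small gap to the empty orbital of the alkyne. It thought that the methyl group on the alkyne would slow the addition only slightly. A barrier of the size usual for such an addition to a plain alkyne was what it expected. The forecaster argued that the trade of two pi bonds for two sigma bonds should release much energy, so that the transition state should come early and the new bonds should still be long there. It reasoned further that the methyl group should make C6 less accessible and less electrophilic than C8. The bond to C6 was therefore expected to be the longer of the two, and the bond to C8 the more advanced.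

Now the computed geometry. The optimised saddle point, where the reacting atoms form a ring of five, has C7-C8 measuring 2.51 Å at the transition state. The forecast of 2.20 Å for C7-C8 was 0.31 Å too short. The other new bond appears there as C2-C6 measuring 2.52 Å. On this second distance, the forecast of 2.35 Å for C2-C6 was 0.17 Å too short. Set side by side, C7-C8 at the transition state, 2.51 Å, and C2-C6, 2.52 Å, are about the same.

How far have the bonds come at that point? A convention is needed: the bond orders are of Wiberg's kind, in the IAO basis, at B3LYP-D3(BJ)/def2-SVP. By that count, C7-C8 stands at 19% of its change in bond order at the transition state, and C2-C6 stands at 18% of its change in bond order. As to the place of the saddle point on the path, the blind forecast that the transition state would be early holds: this is an early transition state.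

The orbitals come next: the gap from the HOMO of partner A to the LUMO of partner B at B3LYP-D3(BJ)/def2-SVP, 5.5 eV, is smaller than the gap from the HOMO of partner B to the LUMO of partner A at B3LYP-D3(BJ)/def2-SVP, 7.3 eV.

The energies remain, and their convention goes in front: unless something else is named, an energy here is an electronic energy at M06-2X/def2-TZVP on geometries from B3LYP-D3(BJ)/def2-SVP in the gas phase, and a barrier is counted from the separated molecules. The product side lies at a reaction energy in electronic energy between the separate, relaxed molecules of the two sides at M06-2X/def2-TZVP//B3LYP-D3(BJ)/def2-SVP in the gas phase that comes to -81.5 kcal/mol. Splitting the energy at the saddle point into parts, the electronic distortion energy of partner A at B3LYP-D3(BJ)/def2-SVP in the gas phase, 4.3 kcal/mol, is smaller than that of partner B, 6.2 kcal/mol. Against these costs stands an electronic interaction energy of -11.2 kcal/mol between the two distorted partners at the transition state at B3LYP-D3(BJ)/def2-SVP in the gas phase. For the climb itself the calculation finds a 1.7 kcal/mol barrier in electronic energy above the separated molecules at M06-2X/def2-TZVP//B3LYP-D3(BJ)/def2-SVP in the gas phase. The blind forecast of 8.5 kcal/mol for the barrier in electronic energy above the separated molecules at M06-2X/def2-TZVP//B3LYP-D3(BJ)/def2-SVP in the gas phase was 6.8 kcal/mol too high.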